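Notes to self, reading the drawing: `C/[N:7]=[CH:8]/[CH:9]=[CH:2]\[O:6][Si:4](C)(C)C(F)F>>C[N:7](/[CH:8]=[CH:9]\[CH:2]=[O:6])[Si:4](C)(C)C(F)F`. In `C/[N:7]=[CH:8]/[CH:9]=[CH:2]\[O:6][Si:4](C)(C)C(F)F` the silicon Si4 carries two methyl groups and a difluoromethyl group and is tied to O6, which sits on C2; at the other end of the chain, N7 carries a methyl group and is doubly bonded to C8. C8, C9 and C2 each carry one hydrogen. As drawn, from left to right, this step is a 1,5-shift of a silyl group from oxygen to nitrogen. The chain between the two heteroatoms runs O6, C2, C9, C8, N7, with N7-C8 and C9-C2 drawn as double bonds and C2-O6 and C8-C9 drawn as single bonds. The N7-Si4 bond forms and the O6-Si4 bond breaks. C2-O6 rises to a double bond and C8-C9 rises to a double bond, while N7-C8 drops to a single bond and C9-C2 drops to a single bond. New in `C[N:7](/[CH:8]=[CH:9]\[CH:2]=[O:6])[Si:4](C)(C)C(F)F`: N7 bears Si4, its methyl group and C8, and O6 is an aldehyde oxygen on C2. Geometries from B3LYP-D3(BJ)/def2-SVP; on them electronic energies in the gas phase, barriers from the reactant at its lowest located minimum. The barrier of this step: 7.4 kcal/mol at M06-2X/def2-TZVP; 7.0 kcal/mol at ωB97M-V/def2-TZVP; the move, -0.4 kcal/mol. Over 64 steps of the class, computed alike, that change has a median of -1.2 kcal/mol; its middle eight tenths run from -1.8 kcal/mol to -0.7 kcal/mol: this step lies over the upper end of that span. What carries over to a next step computed alike is the barrier at M06-2X/def2-TZVP plus the class's median, with an allowance of 0.6 kcal/mol, as an estimate of the barrier at ωB97M-V/def2-TZVP: it held in eight of ten or more of these steps. Taken as it is, this step's barrier at M06-2X/def2-TZVP misses the one at ωB97M-V/def2-TZVP by 0.4 kcal/mol; the sum with the median, 6.2 kcal/mol, is 0.8 kcal/mol off, outside the allowance; here the barrier at M06-2X/def2-TZVP taken as it is lies nearer than the sum. The 64 steps counted do not include this step.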